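Start with me at the reactant end of the path, and keep the whole drawing in front of you: `C[C:1]1([C:8](=O)c2cccnc2)[CH:9]=[CH:2][CH:5]=[CH:4]1>>C[C:1]1=[CH:4][CH:5]=[CH:2][C@H:9]1[C:8](=O)c1cccnc1`. Look at the left-hand side. You have a five-membered carbon ring made of C1, C9, C2, C5 and C4. C1 is its one saturated atom, and it carries two groups: a methyl group and an acyl group. The carbonyl carbon of that acyl group is C8, and C8 is also bonded to a pyridine ring. The ring double bonds are C9-C2 and C5-C4, and C9 and C4 are the two ring neighbours of C1.

Now the right-hand side. C1 keeps its methyl group, C8 is bonded to C9, and C9 carries a hydrogen atom and is the saturated ring atom. The double bonds of the ring stand between C1 and C4 and between C2 and C5. Read the two sides against each other and you get the bonds that change: C8-C9 forms and C8-C1 breaks. In the ring, C1-C4 rises to a double bond, C2-C5 rises to a double bond, C9-C2 drops to a single bond and C5-C4 drops to a single bond. The carbonyl oxygen and the pyridine ring stay attached to C8 on both sides of the drawing.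

As drawn, from left to right, this step is a [1,5]-sigmatropic shift of an acyl group around a cyclopentadiene ring. What stays open for you is how high the path climbs and where its transition state lies.

Two conventions for what comes: the level is B3LYP-D3(BJ)/def2-SVP in the gas phase, the energies are given in electronic energy and a barrier is counted from the minimum at the reactant end of the path, unless something else is named. Bond orders are Wiberg bond orders in the IAO basis.

Look at C8 and its distances to C9 and C1: once 24% of the stretch of the path in which the bonds change lies behind, the electronic energy at B3LYP-D3(BJ)/def2-SVP in the gas phase has come to 11.0 kcal/mol above the minimum at the reactant end of the path; C8-C9 measures 2.23 Å (bond order 0.09), C8-C1 measures 1.63 Å (0.81).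

Where does the transition state lie? The transition state lies at 53% of the stretch of the path in which the bonds change. How high does it stand? The climb comes out as a barrier of 23.0 kcal/mol at B3LYP-D3(BJ)/def2-SVP in the gas phase, in electronic energy, above the minimum at the reactant end of the path. Its companion figure is a barrier of 26.8 kcal/mol at ωB97M-V/def2-TZVP//B3LYP-D3(BJ)/def2-SVP in the gas phase, in electronic energy, above the minimum at the reactant end of the path. How far have the two bonds on C8 changed at that point? The two forming and breaking bonds have made 49% of their change in bond order at the transition state, on average: by that measure (under 40% early, over 60% late) it is central; where it lies on the way, in per cent of the stretch, is another measure. The path runs in one stage.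

Stay with C8, C9 and C1: once 74% of the stretch of the path in which the bonds change lies behind, the electronic energy at B3LYP-D3(BJ)/def2-SVP in the gas phase has come to 12.3 kcal/mol above the minimum at the reactant end of the path; C8-C9 measures 1.73 Å (bond order 0.75), C8-C1 measures 2.18 Å (0.11). The path goes on beyond the point at 74% of that stretch: the energy there is still 17.9 kcal/mol above the minimum at the product end of the path. Over the whole step the calculation finds a reaction energy of -5.6 kcal/mol at B3LYP-D3(BJ)/def2-SVP in the gas phase, in electronic energy, between the minima at the two ends of the path.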